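`C[CH:5]=[N+:4]=[N-:8].C[C:1](C1CCCC1)=[CH2:9]`

Two bonds have to be made here, C5-C9 and N8-C1, and no bond is drawn as breaking outright. C5-N4 drops to a single bond. C9-C1 drops to a single bond as well. Here is the drawing: `C[CH:5]=[N+:4]=[N-:8].C[C:1](C1CCCC1)=[CH2:9]>>C[C@@H:5]1[N:4]=[N:8][C@@:1](C)(C2CCCC2)[CH2:9]1`. As drawn, from left to right, this step is a 1,3-dipolar cycloaddition of a diazo compound to an alkene.

Take the two partners in turn. In the diazo compound, C5 carries a methyl group and one hydrogen, and it is bonded to N4, which is bonded to the terminal nitrogen N8. The alkene has a methylene end, C9, and its other carbon, C1, carries a methyl group and a cyclopentyl ring. The drawing joins C5 to the methylene end C9, and the terminal nitrogen N8 to the substituted carbon C1.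

The product holds a five-membered ring. Going round it from C5, the atoms are N4, N8, C1 and C9, and C9 closes back onto C5. N4 and N8 sit in that ring joined by a double bond. C1 ends up with N8, C9, its methyl group and the cyclopentyl ring around it, and C5 keeps its methyl group and its hydrogen. Both C5 and C1 are drawn as stereocentres in the product. The drawing stops there; the heights along the path belong to the calculation.

Now to the numbers: what follows is electronic energy at B3LYP-D3(BJ)/def2-SVP in the gas phase, with each barrier counted from the complex of the two partners, wherever nothing else is named. For the bonds, the bond orders are of Wiberg's kind, in the IAO basis.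

Look at C5-C9 and N8-C1: at 4% of the stretch of the path in which the bonds change, the electronic energy at B3LYP-D3(BJ)/def2-SVP in the gas phase is 9.2 kcal/mol above the complex of the two partners, with C5-C9 at 2.64 Å (bond order 0.06), N8-C1 at 2.62 Å (0.05).

Where does the transition state lie? The transition state is reached at 35% of the stretch of the path in which the bonds change. How high is the barrier? The calculation gives a 16.8 kcal/mol barrier at B3LYP-D3(BJ)/def2-SVP in the gas phase, in electronic energy, above the complex of the two partners. Right beside it stands a 19.1 kcal/mol barrier at ωB97M-V/def2-TZVP//B3LYP-D3(BJ)/def2-SVP in the gas phase, in electronic energy, above the complex of the two partners.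

How far have the two forming bonds come at that saddle point? The two forming bonds have made 31% of their change in bond order at the transition state, on average: by that measure (under 40% early, over 60% late) it is early; where it lies on the way, in per cent of the stretch, is another measure. The path has a single stage.

Back to C5-C9 and N8-C1: at 98% of the stretch of the path in which the bonds change, the electronic energy at B3LYP-D3(BJ)/def2-SVP in the gas phase is 23.6 kcal/mol below the complex of the two partners, with C5-C9 at 1.57 Å (bond order 0.97), N8-C1 at 1.67 Å (0.86). At 98% of that stretch the path is not yet at its end: the energy there lies 8.0 kcal/mol above the minimum at the product end of the path. The calculation gives a reaction energy of -31.6 kcal/mol at B3LYP-D3(BJ)/def2-SVP in the gas phase, in electronic energy, between the minima at the two ends of the path. This step's reaction energy is better taken from ωB97M-V/def2-TZVP, which on the same geometries gives -39.4 kcal/mol.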